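The groups around the reacting atoms can be read straight off the drawing: `c1ccc([C:5]#[N+:8][CH2-:4])cc1.CO[CH:7]=[CH2:6]>>CO[C@H:7]1[CH2:4][N:8]=[C:5](c2ccccc2)[CH2:6]1`. C5 carries the phenyl ring, and N8 sits next to it with the formal positive charge. C4 is a bare methylene end on the far side of N8 and bears the formal negative charge. On the other partner, C7 carries the methoxy group and C6 is a plain methylene end. Two bonds form, C5-C6 and C4-C7, and C6-C7 drops to a single bond while C5-N8 drops from a triple to a double bond. The product `CO[C@H]1CN=C(c2ccccc2)C1` holds a five-membered ring with one nitrogen, and the phenyl ring stays on the imine carbon. As drawn, from left to right, this step is a 1,3-dipolar cycloaddition of a nitrile ylide to an alkene.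

The forecaster reasoned that the methoxy group would push electron density into the alkene and raise the barrier. The forecaster judged that the high reactivity of the dipole would still keep the barrier within easy reach. The forecaster expected a strongly downhill step because two strong carbon-carbon sigma bonds would replace one carbon-carbon pi bond and the formal triple bond of the ylide.

How high is the climb? Unless something else is named, an energy here is an electronic energy at ωB97M-V/def2-TZVP on geometries from B3LYP-D3(BJ)/def2-SVP in the gas phase, and a barrier is counted from the separated molecules. The calculation gives a barrier in electronic energy above the separated molecules at ωB97M-V/def2-TZVP//B3LYP-D3(BJ)/def2-SVP in the gas phase that comes to 11.4 kcal/mol. The blind forecast of 10.0 kcal/mol for the barrier in electronic energy above the separated molecules at ωB97M-V/def2-TZVP//B3LYP-D3(BJ)/def2-SVP in the gas phase came out 1.4 kcal/mol too low, which counts as a hit.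

That is the bare electronic figure, and other kinds of energy sit beside it. The first correction brings a barrier in electronic energy with zero-point energy above the separated molecules at ωB97M-V/def2-TZVP//B3LYP-D3(BJ)/def2-SVP in the gas phase that comes to 12.2 kcal/mol. Next comes a barrier in enthalpy above the separated molecules at ωB97M-V/def2-TZVP//B3LYP-D3(BJ)/def2-SVP in the gas phase that comes to 11.8 kcal/mol. Moving to free energy brings a barrier in free energy (harmonic, 1 atm) above the separated molecules at ωB97M-V/def2-TZVP//B3LYP-D3(BJ)/def2-SVP in the gas phase that comes to 23.9 kcal/mol. The low-mode treatment gives a barrier in free energy (low modes after Grimme, 1 atm) above the separated molecules at ωB97M-V/def2-TZVP//B3LYP-D3(BJ)/def2-SVP in the gas phase that comes to 24.9 kcal/mol.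

The standard state of a free energy for dissolved molecules is the fixed concentration at which every species is taken to stand. On that footing the harmonic treatment gives a barrier in free energy (harmonic, 1 M) above the separated molecules at ωB97M-V/def2-TZVP//B3LYP-D3(BJ)/def2-SVP in the gas phase that comes to 22.0 kcal/mol. The low-mode treatment then gives a barrier in free energy (low modes after Grimme, 1 M) above the separated molecules at ωB97M-V/def2-TZVP//B3LYP-D3(BJ)/def2-SVP in the gas phase that comes to 23.0 kcal/mol.

Now the functionals and basis sets. On the geometries optimised at B3LYP-D3(BJ)/def2-SVP, the saddle point's and those of the minima on both sides, the barrier in electronic energy above the separated molecules in the gas phase comes to 8.1 kcal/mol at B3LYP-D3(BJ)/def2-SVP, 7.2 kcal/mol at PBE0-D3(BJ)/def2-SVP, 10.7 kcal/mol at ωB97X-D/def2-SVP and 11.4 kcal/mol at ωB97M-V/def2-TZVP. Against the level of the geometry, in electronic energy in the gas phase, the change from B3LYP-D3(BJ)/def2-SVP to PBE0-D3(BJ)/def2-SVP//B3LYP-D3(BJ)/def2-SVP moves the barrier, counted from the separated molecules, by 0.9 kcal/mol, which counts as about the same. On the same comparison, in electronic energy in the gas phase, the change from B3LYP-D3(BJ)/def2-SVP to ωB97X-D/def2-SVP//B3LYP-D3(BJ)/def2-SVP raises the barrier, counted from the separated molecules, by 2.6 kcal/mol.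

Solvent comes last, and going from the gas phase to a conductor-like polarizable continuum model of acetonitrile at B3LYP-D3(BJ)/def2-SVP, in electronic energy, raises the barrier, counted from the separated molecules, by 1.9 kcal/mol. Then going from the gas phase to the SMD (solvation model based on density) continuum model of acetonitrile at B3LYP-D3(BJ)/def2-SVP, in electronic energy, raises the barrier, counted from the separated molecules, by 2.0 kcal/mol. For the other solvent, going from the gas phase to the SMD (solvation model based on density) continuum model of toluene at B3LYP-D3(BJ)/def2-SVP, in electronic energy, raises the barrier, counted from the separated molecules, by 1.2 kcal/mol.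

What about the far end of the step? This path has a reaction energy of -69.2 kcal/mol in electronic energy between the minima at the two ends of the path at ωB97M-V/def2-TZVP//B3LYP-D3(BJ)/def2-SVP in the gas phase. The same path has a reaction energy of -61.1 kcal/mol in electronic energy between the minima at the two ends of the path at B3LYP-D3(BJ)/def2-SVP in the gas phase. The two sides have a reaction energy of -74.6 kcal/mol in electronic energy between the separate, relaxed molecules of the two sides at ωB97M-V/def2-TZVP//B3LYP-D3(BJ)/def2-SVP in the gas phase. The blind forecast of -56.0 kcal/mol for the reaction energy in electronic energy between the separate, relaxed molecules of the two sides at ωB97M-V/def2-TZVP//B3LYP-D3(BJ)/def2-SVP in the gas phase came out 18.6 kcal/mol too high.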